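Which bonds change in this step, and what sits at the atoms that react?

Begin with the groups on the reacting atoms, and read them off the drawing: `Fc1cccc([C:2]([CH:3]=[CH2:5])=[N+:1]=[N-:4])c1>>Fc1cccc([C:2]2=[CH:3][CH2:5][N:4]=[N:1]2)c1`. As drawn, from left to right, this step is a 1,5-electrocyclisation of a vinyldiazo compound to a 3H-pyrazole.

In the reactant, C2 carries three groups: a phenyl ring with fluorine meta to C2, the diazo group through N1, and the vinyl group through C3. The diazo group ends in N4, which bears the formal negative charge, while the formal positive charge stands on N1. C3 bears one hydrogen, and C5, the methylene end of the vinyl group, bears two. Look now at the two ends of the chain N4, N1, C2, C3, C5: C5-N4 forms, and this new bond closes a five-membered ring of C2, C3, C5, N4 and N1. C3-C5 and N1-C2 each drop to a single bond, and C2-C3 rises to a double bond. In the product, C5 is a ring methylene between C3 and N4, and N1 and N4 carry no formal charge.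

All barriers rest on electronic energies from B3LYP-D3(BJ)/def2-SVP; a barrier is counted from the reactant at its lowest located minimum; the geometries are those optimised in the gas phase, and a solvent model enters by single-point energies on them. From a conductor-like polarizable continuum model of acetonitrile to the SMD (solvation model based on density) continuum model of acetonitrile this step's barrier goes from 23.4 kcal/mol to 22.8 kcal/mol, and the shift is -0.6 kcal/mol. Across the 97 steps counted in this class, the shift of the barrier has -0.6 kcal/mol as its median and -0.7 kcal/mol to -0.3 kcal/mol as the span of eight in ten; this step, itself counted, lies within that span. If a further step of this class is in question, the barrier in the SMD model of acetonitrile is estimated as the one in the conductor-like model of acetonitrile less 0.6 kcal/mol, the margin being 0.3 kcal/mol, the span's greatest distance from the median; the margin speaks of the shift alone and leaves open whether either model is right. Put to this step, the rule gives 23.4 kcal/mol less 0.6 kcal/mol, or 22.8 kcal/mol: to the tenth the barrier computed in the SMD model of acetonitrile; with nothing taken off the gap would be 0.6 kcal/mol.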